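A: On seeing `c1nc(N)ccc1N/C(S)=N/C1CCCC[CH2:4]1.[O:3][N:8]1C(c2ccccc2C1=O)=O>>[C@H]1([CH:4]CCCC1)/N=C(/Nc1cnc(N)cc1)S.c1c2c(C(=O)[N:8]([OH:3])C2=O)ccc1` the forecaster thought of an electrophilic oxygen radical taking a hydrogen atom from C4. The forecaster saw the drawings, the bonds that change, the method and what was asked, and no number.

B: Name the step.

A: Read left to right, the step is a hydrogen atom transfer to the phthalimide N-oxyl radical.

B: What is drawn around it?

A: C4 is a ring carbon of the substrate, bonded to the carbon that bears the imine nitrogen. C4-H4 breaks and H4-O3 forms, and O3 is bonded to N8 of the imide.

B: What did the forecaster make of C4?

A: It judged C4 to be a plain secondary carbon. The new radical would gain no direct stabilisation from the nitrogen lone pair or the carbon-nitrogen double bond. The imine nitrogen one carbon away might deactivate that carbon slightly.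

B: And the balance of bonds?

A: The forecaster reasoned that the new oxygen-hydrogen bond would be weaker than the carbon-hydrogen bond lost. It concluded that the step should be clearly endothermic.

B: What did that suggest for the transition state?

A: It expected a late transition state, with the hydrogen past the midpoint and closer to O3 than to C4.

B: And the barrier?

A: It reasoned that the barrier would have to cover the endothermicity plus an intrinsic part. Polar stabilisation from the oxyl should offset some of that. Contacts between the substrate and the oxyl might be kept poorly at the saddle point, and that would add to the apparent barrier.

B: Now the calculation. What stands behind its numbers?

A: The source of the energies and coordinates is a neural network potential named OrbMol v2. The potential approximates ωB97M-V/def2-TZVPD. A small network trained on similar steps at the potential's target DFT level corrected each electronic energy. Gas-phase electronic energy is meant, measured from the complex of the two partners.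

B: What does the step cost overall?

A: The step has a reaction energy that comes to 16.4 kcal/mol between the minima at either end, where the products remain together as one complex.

B: What is the barrier?

A: The calculation returns a barrier of 23.6 kcal/mol. The blind guess of 16.0 kcal/mol for the barrier was 7.6 kcal/mol too low. The barrier counts from a single conformer and arrangement of the partners, and a lower one is not ruled out.

B: What happens to N8-O3 in the oxyl?

A: The optimised structures have N8-O3 measuring 1.25 Å at the path's reactant end, N8-O3 measuring 1.33 Å at the saddle point and N8-O3 measuring 1.36 Å at the product end of the path.

B: Next, the bond that breaks. How long is C4-H4?

A: The computed geometries show C4-H4 measuring 1.09 Å at the path's reactant end, and then C4-H4 measuring 1.34 Å in the transition structure. The guess of 1.30 Å for C4-H4 lay 0.04 Å too short.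

B: And the bond that forms, H4-O3?

A: Here the optimised structures have H4-O3 measuring 0.99 Å at the end of the path, and then H4-O3 measuring 1.19 Å in the transition state. The guess of 1.19 Å for H4-O3 turned out right to the printed digit. Zero-point energy is missing from the electronic energies, while a hydrogen moves in this step.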